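I begin where the forecaster began, with `C[NH:6][C:7]1(CO)[O:8][CH:9]1C>>C[NH:6][CH:9](C)[C:7](CO)=[O:8]`. The forecaster reasoned that trading the ring for a carbonyl would give a large driving force. I read the drawn atoms now. C7, O8 and C9 form a three-membered ring. C7 carries N6, as a methylamino group, and also a hydroxymethyl group. C9 carries a methyl group. In the product N6 is on C9, and C7 is a carbonyl carbon. So C9-N6 forms, C9-O8 breaks and N6-C7 breaks, while C7-O8 rises to a double bond.

Back to the forecaster. The forecaster reasoned, mistakenly, that N6 would have to reach C9 from the same side as the departing oxygen, when in fact a group migrating in an epoxide can come in from the opposite side. On that mistaken premise, it expected the tight four-atom arrangement to be awkward. The forecaster argued that breaking two bonds and making one would cost dearly. It thought the nitrogen lone pair would help the bridging, but it expected the cost to remain. The forecaster concluded that this cost would fix the barrier. The forecaster pictured N6 bridging both carbons at the transition state. It expected C9-O8 to be stretched and C9-N6 to be forming at a matching distance. The forecaster reasoned that making and breaking would be comparably advanced, and it thought the geometry would offset the driving force. It concluded that the transition state would stand in the middle of the path.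

I turn to the calculation and go bond by bond. The optimised saddle point has a single imaginary frequency of 325i cm-1. I take the new bond. It ends the path with a C9-N6 distance of 1.45 Å at the product end of the path. The optimised structure has a C9-N6 distance of 2.14 Å at the transition state. The forecast of 2.00 Å for C9-N6 was 0.14 Å too short, which counts as a hit.

Now for the ring bond. The path starts with a C9-O8 distance of 1.44 Å at the reactant end of the path, then comes a C9-O8 distance of 2.25 Å at the transition state. The forecast of 2.00 Å for C9-O8 was 0.25 Å too short.

That leaves the bond from nitrogen to C7. I read an N6-C7 distance of 1.41 Å at the reactant end of the path and then an N6-C7 distance of 1.50 Å at the transition state.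

What does the imaginary mode stretch? Of the stretching of the three forming and breaking bonds in the imaginary mode, C9-N6 makes up 68%. Also, of the stretching of the three forming and breaking bonds in the imaginary mode, C9-O8 makes up 26%.

I want bond orders now. Bond orders are Wiberg bond orders in the IAO basis and charges are IAO charges, at B3LYP-D3(BJ)/def2-SVP. The bond order of C9-O8 at the transition state, 0.28, is smaller than that of N6-C7, 0.83. The new bond has a bond order of 0.42 for C9-N6 at the transition state, and the carbonyl bond has a bond order of 1.16 for C7-O8.

How far has each bond come? C9-N6 has made 41% of its change in bond order. C9-O8 has made 73% of its change in bond order. N6-C7 has made 25% of its change in bond order. By this measure, the making of C9-N6 and the breaking of C9-O8 are less evenly advanced than the forecaster expected. On average the three forming and breaking bonds stand at 46% of their change in bond order. For the place of the saddle point on the path, the blind forecast that the transition state would be central holds: the transition state is central. At the transition state, C9-O8 is further along than C9-N6, and at the transition state, C9-O8 is further along than N6-C7. On the sequence, along the path C9-O8 changes before N6-C7. Along the path the bonds change in one stage, with a synchronicity of 0.71 at the transition state.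

I commit to that picture of the bonds and move to energies. Energies are given in electronic energy at ωB97M-V/def2-TZVP//B3LYP-D3(BJ)/def2-SVP in the gas phase, unless something else is named, and a barrier is counted from the minimum at the reactant end of the path. The calculation gives a reaction energy in electronic energy between the minima at the two ends of the path at ωB97M-V/def2-TZVP//B3LYP-D3(BJ)/def2-SVP in the gas phase that comes to -18.1 kcal/mol. For the climb I have a 55.1 kcal/mol barrier in electronic energy above the minimum at the reactant end of the path at ωB97M-V/def2-TZVP//B3LYP-D3(BJ)/def2-SVP in the gas phase. The blind forecast of 42.0 kcal/mol for the barrier in electronic energy above the minimum at the reactant end of the path at ωB97M-V/def2-TZVP//B3LYP-D3(BJ)/def2-SVP in the gas phase was 13.1 kcal/mol too low.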